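`C[C:6](=O)[O:7]N[C:9](N)=[CH2:1]`

Two bonds have to be made and one has to be broken in this step: C6-C1 forms, C9-O7 forms, and C6-O7 breaks. The reactant is `C[C:6](=O)[O:7]N[C:9](N)=[CH2:1]`, an open chain in which the acetyl carbon C6 is attached to O7, O7 to a nitrogen, and that nitrogen to C9. C9 also carries an amino group and is joined by a double bond to the terminal methylene carbon C1. The product is `C[C:6](=O)[CH2:1][C:9]1(N)N[O:7]1`. Here the acetyl group has left O7 and is attached to C1, while O7 has closed onto C9, so that C9, the nitrogen and O7 make up a three-membered ring. The drawn structures also show that C9-C1 drops to a single bond.

At the saddle point the reacting atoms C6, O7, C9 and C1 form a ring of four atoms. The acyl carbon thus passes from one end of the unit O7, C9, C1 to the other in the same step in which the small ring of the product closes.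

What the structures leave open is a matter of energy. How high does the saddle point lie above the reactant? Does the product lie above or below it? And how much does either number move when the same stationary points are evaluated with another method? The saddle point and the minima on both sides were each optimised once, and the other levels are single points on those geometries. The convention comes before any number: the level is B3LYP-D3(BJ)/def2-SVP in the gas phase and the energies are given in electronic energy, unless something else is named; a barrier is counted from the minimum at the reactant end of the path.

For the height of the saddle point, the calculation gives a barrier in electronic energy above the minimum at the reactant end of the path at B3LYP-D3(BJ)/def2-SVP in the gas phase that comes to 49.4 kcal/mol. Between reactant and product it gives a 15.1 kcal/mol reaction energy in electronic energy between the minima at the two ends of the path at B3LYP-D3(BJ)/def2-SVP in the gas phase.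

The other levels are now taken one by one. For the height of the saddle point the calculation then gives a barrier in electronic energy above the minimum at the reactant end of the path at M06-2X/def2-TZVP//B3LYP-D3(BJ)/def2-SVP in the gas phase that comes to 51.3 kcal/mol. As for the shift, going from B3LYP-D3(BJ)/def2-SVP to M06-2X/def2-TZVP//B3LYP-D3(BJ)/def2-SVP, in electronic energy in the gas phase, raises the barrier, counted from the minimum at the reactant end of the path, by 1.9 kcal/mol. For the two ends of the path the calculation then gives an 11.1 kcal/mol reaction energy in electronic energy between the minima at the two ends of the path at M06-2X/def2-TZVP//B3LYP-D3(BJ)/def2-SVP in the gas phase.

The remaining level gives a barrier in electronic energy above the minimum at the reactant end of the path at ωB97M-V/def2-TZVP//B3LYP-D3(BJ)/def2-SVP in the gas phase that comes to 48.8 kcal/mol. For reactant and product it gives a 10.6 kcal/mol reaction energy in electronic energy between the minima at the two ends of the path at ωB97M-V/def2-TZVP//B3LYP-D3(BJ)/def2-SVP in the gas phase. Set against the level of the geometries, going from B3LYP-D3(BJ)/def2-SVP to ωB97M-V/def2-TZVP//B3LYP-D3(BJ)/def2-SVP, in electronic energy in the gas phase, moves the barrier, counted from the minimum at the reactant end of the path, by 0.6 kcal/mol, which counts as about the same.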